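Start with what sits on the reacting atoms in `Cl[C:9]#[N+:1][O-:3].COC(=O)[C:7]#[C:4]c1ccccc1>>COC(=O)[c:7]1[c:9](Cl)[n:1][o:3][c:4]1-c1ccccc1`. On the left stands `Cl[C:9]#[N+:1][O-:3]`, with C9, N1 and O3 in a row and the chlorine on C9 as the one substituent. C9 is tied to N1 by a triple bond, N1 bears a formal plus charge, and O3 bears a formal minus charge. Beside it stands `COC(=O)[C:7]#[C:4]c1ccccc1`, an alkyne with a different group on each end: C7 carries the methyl ester group through its carbonyl carbon, and C4 carries the phenyl group. Both alkyne carbons are substituted. The right-hand side is `COC(=O)[c:7]1[c:9](Cl)[n:1][o:3][c:4]1-c1ccccc1`. As drawn, from left to right, this step is a 1,3-dipolar cycloaddition of a nitrile oxide to an alkyne.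

Now walk the atoms across the arrow. Two bonds form, both between the two molecules: C9-C7 forms at one end of the three-atom row, and O3-C4 forms at the other. These new bonds join the ends of the row to the ends of the alkyne, so a ring closes. Count round it in the product: O3, N1, C9, C7, C4 and back to O3, five ring atoms. All atoms of both molecules are still there on the right, and each group stays where it was: the chlorine on C9, the ester group on C7, the phenyl group on C4.

The orientation can be read straight from the labels. C9, the carbon with the chlorine, is bonded to C7, the carbon with the ester group, and C4, the carbon with the phenyl group, is bonded to O3. In the product the ester group therefore stands on the ring carbon between the carbon with the chlorine and the carbon with the phenyl group, and the phenyl group stands next to the ring oxygen. N1 carries no substituent on either side of the arrow and ends up bonded to C9 and O3. C9-N1 is a triple bond on the left and a ring bond on the right, and the same goes for C7-C4. N1-O3 is drawn as a single bond on both sides, and the formal charges on N1 and O3 are absent from the product as drawn. At the saddle point of this step, the reacting atoms C9, C7, C4, O3 and N1 form a ring of five atoms.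

Energies are electronic, at B3LYP-D3(BJ)/def2-SVP in the gas phase, counted from the complex of the two partners; how far a bond has come means the share made of its change in Wiberg bond order between the path's two ends. This step's barrier is 13.1 kcal/mol and its reaction energy -84.8 kcal/mol. The saddle point has C9-C7 at 2.29 Å (bond order 0.21) and O3-C4 at 2.42 Å (bond order 0.16). There the two forming bonds have come 16% of their way on the mean; in its class, 158 steps computed alike, the median is 18% and eight of ten lie between 16% and 20%: this step lies at the lower edge of that span, within a point of its end. Of these steps the half with a reaction energy of -76.0 kcal/mol or under has its saddle points at a median of 17%, the other half at 19%: in this class the bonds have come less far at the saddle points of the more downhill steps; this step is of the more downhill half. The 167 classes computed alike, cut in three by their median reaction energies: in the most downhill third (-107.9 kcal/mol to -35.0 kcal/mol) the classes' saddle points lie at a median of 26%, in the middle third at 39%, in the third at the uphill end (-7.8 kcal/mol to +38.4 kcal/mol) at 51%; this step's class, at -76.0 kcal/mol, is of the first third; for related steps textbooks know this direction, the more downhill the earlier the saddle point, as the Hammond postulate. In this step's class the bonds have come within 2 points of the class's median in eight of ten or more of the steps: so much to allow for on a next step of the class; less far the more downhill that next step is.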